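We begin at the reactant end of the path, before any bond has started to change. The step as drawn is `COC(OC)[C@@H:9]1[N:2]=[C:7](OC)[CH2:6]1>>COC(OC)/[CH:9]=[N:2]/[C:7](OC)=[CH2:6]`. The step drawn here, read from left to right, is a four-electron ring opening of a 1-azetine.

The reactant, `CO[C:7]1=[N:2][C@@H:9](C(OC)OC)[CH2:6]1`, is a neutral molecule built on a ring of four atoms. Going round the ring, one meets C9, N2, C7 and C6, and C6 is joined back to C9. N2 and C7 share a double bond. The other three ring bonds, C9 to N2, C7 to C6 and C6 to C9, are drawn single. C7 bears a methoxy group, and its oxygen is the one atom outside the ring attached to that carbon. C6 is a ring methylene with two hydrogens and no other group. C9 carries one hydrogen and a dimethoxymethyl group. The central carbon of that group is unlabelled and stands outside the ring, with two methoxy groups on it, directly next to C9. C9 thus has four different neighbours and is drawn as a stereocentre. N2 has two neighbours, both in the ring, and carries neither hydrogen nor substituent.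

One bond breaks in this step: C6-C9, and the ring opens there. The remaining three changes are changes of bond order among the same atoms. C6-C7 rises to a double bond. N2-C9 rises to a double bond. C7-N2 drops to a single bond. Nothing enters or leaves, so reactant and product are isomers.

The product, `[CH2:6]=[C:7](/[N:2]=[CH:9]/C(OC)OC)OC`, is an open chain. Its four reacting atoms run in the sequence C9, N2, C7, C6, with C6 and C9 at opposite ends of that sequence. C9 and N2 share a double bond, N2 and C7 a single bond, and C7 and C6 a double bond. C6 is now a terminal methylene, and C7 still bears its methoxy group. C9 carries its hydrogen and the dimethoxymethyl group and has three neighbours. The product is drawn with the dimethoxymethyl group and C7 on opposite sides of the N2-C9 double bond.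

How far a bond has come means the share that it has made of its change in Wiberg bond order between the path's two ends; energies are electronic, at B3LYP-D3(BJ)/def2-SVP, in the gas phase, counted from the minimum at the reactant end of the path. 34.5 kcal/mol is the barrier, +3.5 kcal/mol the reaction energy. The saddle point in numbers: C6-C9 2.16 Å (bond order 0.56). There the breaking bond has come 46% of its way; in its class, 284 steps computed alike, the median is 46% and eight of ten lie between 44% and 50%: this step lies inside that span. These steps split at their median reaction energy, -6.2 kcal/mol: the more downhill half has its saddle points at a median of 45%, the other half at 47%: in this class the bonds have come less far at the saddle points of the more downhill steps; this step is of the less downhill half. Three classes computed alike, in the order of their median reaction energies, each with that median and with the median of how far the bonds have come at its saddle points: a 1,3-dipolar cycloaddition of a nitrile sulfide to an alkene, 410 steps: -33.6 kcal/mol, 27%; a retro-Diels-Alder loss of an alkene from a bicyclooctadiene to an arene, 43 steps: -10.3 kcal/mol, 50%; this step's class, 284 steps: -6.2 kcal/mol, 46%. On a next step of this step's class allow for 4 points to either side of the class's median: eight of ten or more of its steps lie within that; less far the more downhill that next step is. At the more reliable ωB97M-V/def2-TZVP the median reaction energy for the 1,3-dipolar cycloaddition of a nitrile sulfide to an alkene would be about -44 kcal/mol in place of -33.6 kcal/mol.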